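How high is the barrier of the step `COC(=O)c1ccc([C:3]2=[CH:7][CH2:5]C[CH2:8]2)cc1>>COC(=O)c1ccc([C:3]2=[CH:8]C[CH:5]=[CH:7]2)cc1.[H][H]`, and what does its transition state look like?

Let us begin with what a forecaster had in hand before any calculation: the two structures, the bonds that change, the level, the medium and the question. It could see no number at all, neither an energy nor a length nor a bond order. So we read the drawing as it did. As drawn, from left to right, this step is a loss of dihydrogen from a five-membered ring (a 1,4-elimination across the ring). In the reactant the five-membered ring carries the aryl group with its ester on C3, and C3 is doubly bonded to C7. C7 is joined to C5, and C3 is joined to C8. C5 and C8 are linked through an unlabelled methylene, which stays as it is drawn. H5 sits on C5 and H8 sits on C8. H5-C5 and C8-H8 break, and H5-H8 forms. In the ring, C7-C3 drops to a single bond, while C5-C7 and C3-C8 each rise to a double bond.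

The forecaster reasoned that two strong bonds to hydrogen would have to break while H5-H8 would be only partly formed at the saddle point. It expected the five-membered ring to have to distort considerably to bring H5 and H8 together. The forecaster judged the step to be strongly endothermic. Conjugation of the developing diene with the aryl group should lower the barrier slightly. The forecaster inferred its figure for the barrier from these points. It reasoned that an endothermic step should have a transition state resembling the products, and it committed to a late one. H5-C5 and C8-H8 should both be considerably stretched, and H5-H8 should already be short.

Now to the calculation, where the level is ωB97M-V/def2-TZVP//B3LYP-D3(BJ)/def2-SVP in the gas phase and the energies are given in electronic energy, unless something else is named; a barrier is counted from the reactant at its lowest located minimum. Between the two ends of the step stands a 33.2 kcal/mol reaction energy in electronic energy between the separate, relaxed molecules of the two sides at ωB97M-V/def2-TZVP//B3LYP-D3(BJ)/def2-SVP in the gas phase. The climb to the saddle point is a barrier in electronic energy above the reactant at its lowest located minimum at ωB97M-V/def2-TZVP//B3LYP-D3(BJ)/def2-SVP in the gas phase that comes to 64.5 kcal/mol. The blind forecast of 58.0 kcal/mol for the barrier in electronic energy above the reactant at its lowest located minimum at ωB97M-V/def2-TZVP//B3LYP-D3(BJ)/def2-SVP in the gas phase lies 6.5 kcal/mol under the calculated value.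

Next, the geometry, beginning with the bond that forms. The dihydrogen molecule ends with H5-H8 at 0.76 Å at the product end of the path, and the saddle point has H5-H8 at 0.98 Å at the transition state. The forecast of 0.93 Å for H5-H8 is 0.05 Å shorter than the calculated value and counts as a hit. Turning to the hydrogen on C5, the optimised structures have H5-C5 at 1.11 Å at the reactant end of the path and H5-C5 at 1.59 Å at the transition state. The forecast of 1.55 Å for H5-C5 is 0.04 Å shorter than the calculated value and counts as a hit. The hydrogen on C8 goes from C8-H8 at 1.11 Å at the reactant end of the path to C8-H8 at 1.56 Å at the transition state. Side by side at the saddle point, H5-C5 at the transition state, 1.59 Å, and C8-H8, 1.56 Å, are about the same.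

How far has each bond come? For this question, by bond order is meant the Wiberg bond order in the IAO basis, by charge the IAO charge, at B3LYP-D3(BJ)/def2-SVP. Around the ring, the calculation has C5-C7 with a bond order of 1.41 at the transition state and C3-C8 with a bond order of 1.34, next to C7-C3 with a bond order of 1.42. What about the charges on the two departing hydrogens? The first of them carries 0.13 e on H5 at the reactant end of the path and 0.01 e on H5 at the transition state. Its partner carries 0.12 e on H8 at the reactant end of the path and 0.02 e on H8 at the transition state.

As for the course of the path, the path runs in one stage, and along the path H5-C5 and C8-H8 change together. The step has a synchronicity of 0.94 at the transition state. H5-H8 stands at 49% of its change in bond order at the transition state. H5-C5 stands at 59% of its change in bond order, and C8-H8 stands at 57% of its change in bond order. At the transition state, H5-C5 and C8-H8 are about equally far along. The three forming and breaking bonds have made 55% of their change in bond order on average at the transition state. The blind forecast that the transition state would be late does not hold: this is a central transition state.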